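What do the drawn structures say before any energy is asked for? The diene `F[C:7]([CH:3]=[CH2:9])=[CH2:4]` carries a fluorine on C7, the carbon between C3 and C4. The alkene `CC(=O)/[CH:8]=[CH:5]/Cl` has an acetyl group on C8 and a chlorine on C5. C9-C8 forms and C4-C5 forms, and the product `CC(=O)[C@H:8]1[CH2:9][CH:3]=[C:7](F)[CH2:4][C@@H:5]1Cl` is a six-membered ring. C3-C7 rises to a double bond, while C9-C3, C7-C4 and C8-C5 each drop to a single bond.

How high should the climb be? The forecaster reasoned that the given pairing of the ends is the electronically suited one, so that no mismatch would inflate the barrier. It reasoned that the chlorine on C5 would damp the help of the ketone and would get in the way at a forming bond. The exo approach was expected to add a further cost. For the reaction energy the forecaster argued that trading two pi bonds for two sigma bonds should release much energy, and that the lost conjugation of the enone would trim this.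

Which number is meant by the barrier has to be fixed: barriers are counted from the separated molecules; unless something else is named they are given in electronic energy, in the gas phase, at ωB97M-V/def2-TZVP//B3LYP-D3(BJ)/def2-SVP. The calculation finds a barrier in electronic energy above the separated molecules at ωB97M-V/def2-TZVP//B3LYP-D3(BJ)/def2-SVP in the gas phase that comes to 18.2 kcal/mol. On the climb, the blind forecast of 21.0 kcal/mol for the barrier in electronic energy above the separated molecules at ωB97M-V/def2-TZVP//B3LYP-D3(BJ)/def2-SVP in the gas phase came out 2.8 kcal/mol too high. The other side of the step shows a -48.0 kcal/mol reaction energy in electronic energy between the separate, relaxed molecules of the two sides at ωB97M-V/def2-TZVP//B3LYP-D3(BJ)/def2-SVP in the gas phase. The blind forecast of -36.0 kcal/mol for the reaction energy in electronic energy between the separate, relaxed molecules of the two sides at ωB97M-V/def2-TZVP//B3LYP-D3(BJ)/def2-SVP in the gas phase came out 12.0 kcal/mol too high.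

What does each further kind of energy do? For the vibrational ground level, going from electronic energy to electronic energy with zero-point energy at B3LYP-D3(BJ)/def2-SVP in the gas phase raises the barrier, counted from the separated molecules, by 1.5 kcal/mol. The enthalpy of activation is the heat content of the saddle point minus that of the starting molecules, thermal terms included. Here going from electronic energy to enthalpy at B3LYP-D3(BJ)/def2-SVP in the gas phase moves the barrier, counted from the separated molecules, by 0.8 kcal/mol, which counts as about the same. With the free energy, going from electronic energy to free energy (harmonic, 1 atm) at B3LYP-D3(BJ)/def2-SVP in the gas phase raises the barrier, counted from the separated molecules, by 14.6 kcal/mol. Treating the soft vibrations separately leads to a barrier in free energy (low modes after Grimme, 1 atm) above the separated molecules at ωB97M-V/def2-TZVP//B3LYP-D3(BJ)/def2-SVP in the gas phase that comes to 33.5 kcal/mol. Changing the standard state as well leaves a barrier in free energy (low modes after Grimme, 1 M) above the separated molecules at ωB97M-V/def2-TZVP//B3LYP-D3(BJ)/def2-SVP in the gas phase that comes to 31.6 kcal/mol.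

What do other levels say of the same geometries? Side by side, on the geometries optimised at B3LYP-D3(BJ)/def2-SVP, the saddle point's and those of the minima on both sides, the barrier in electronic energy above the separated molecules in the gas phase comes to 11.6 kcal/mol at B3LYP-D3(BJ)/def2-SVP, 10.9 kcal/mol at B3LYP-D3(BJ)/6-31G(d), 19.3 kcal/mol at ωB97X-D/def2-TZVP and 18.2 kcal/mol at ωB97M-V/def2-TZVP. As a shift, set against B3LYP-D3(BJ)/def2-SVP, ωB97X-D/def2-TZVP//B3LYP-D3(BJ)/def2-SVP raises the barrier, counted from the separated molecules, by 7.7 kcal/mol, both in electronic energy in the gas phase. And a surrounding medium? For the one solvent, going from the gas phase to the SMD (solvation model based on density) continuum model of toluene at B3LYP-D3(BJ)/def2-SVP, in electronic energy, moves the barrier, counted from the separated molecules, by 0.3 kcal/mol, which counts as about the same. For the other, going from the gas phase to the SMD (solvation model based on density) continuum model of acetonitrile at B3LYP-D3(BJ)/def2-SVP, in electronic energy, moves the barrier, counted from the separated molecules, by 0.0 kcal/mol, which counts as about the same.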